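Question: for the addition of `[CH2-:1][N+:3]#[C:7]CC` to `C/[CH:9]=[CH:5]/C=O` that gives `CCC1=NC[C@H](C=O)[C@H]1C`, how high is the barrier, how long are the two new bonds at the saddle point, and where on the path does that saddle point lie?

The forecaster could see the drawn structures, the list of bonds that change, the s-trans shape and the method. It could see no energy, no distance and no bond order. What the drawings show is this: partner A is `[CH2-:1][N+:3]#[C:7]CC`, which bears C1, N3 and C7, and partner B is `C/[CH:9]=[CH:5]/C=O`, which bears C5 and C9. C1 is a methylene end with a formal negative charge, N3 carries the formal positive charge, and C7 is triply bonded to N3 and bears an ethyl group. On the other molecule, C9 bears a methyl group and C5 bears the aldehyde group. C7-C9 forms and C1-C5 forms, so a five-membered ring closes, with a double bond between C7 and N3 and a single bond between C9 and C5 in the product.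

The forecaster reasoned that the ylide is a reactive and electron-rich species and that the enal is electron-poor. From this it expected a strong match of the frontier orbitals and a low barrier. The forecaster thought that the aldehyde group makes C9 the more electrophilic end of the double bond. The forecaster reasoned that the nitrilium carbon of the ylide has carbene-like character and would be the attacking end. The C7-C9 contact should therefore be the tighter of the two at the saddle point, and the C1-C5 contact was expected to stay long. The forecaster argued that two sigma bonds replace a pi bond and a charge-separated species, so the reaction should release much free energy. With so reactive a species, the saddle point should then come early. The forecaster assumed a small electronic barrier, and it expected the cost of bringing two molecules together to supply the rest of the free-energy barrier.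

Now the geometry. The optimised saddle point, which carries a single imaginary frequency of 222i cm-1, has a C7-C9 distance of 2.33 Å at the transition state. The forecast of 2.20 Å for C7-C9 was 0.13 Å too short, which counts as a hit. The second contact shows a C1-C5 distance of 2.71 Å. On this distance, the forecast of 2.70 Å for C1-C5 was 0.01 Å too short, which counts as a hit. At the far end of the path stand a C7-C9 distance of 1.53 Å at the product end of the path and a C1-C5 distance of 1.55 Å.

The next question is how far the bonding has come. A word on terms: by bond order is meant the Wiberg bond order in the IAO basis, by charge the IAO charge, at B3LYP-D3(BJ)/def2-SVP. In the calculation, C7-C9 has covered 26% of the way to its product bond order at the transition state, and C1-C5 has covered 14% of the way to its product bond order. Over both bonds, the two forming bonds have made 20% of their change in bond order on average. The bonds inside the two molecules show a bond order of 1.57 for C9-C5 and a bond order of 1.51 for C1-N3. As to the place of the saddle point on the path, the blind forecast that the transition state would be early holds: the transition state is early.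

The orbitals and the charge come next. Between the frontier levels, the gap from the HOMO of partner A to the LUMO of partner B at B3LYP-D3(BJ)/def2-SVP, 3.6 eV, is smaller than the gap from the HOMO of partner B to the LUMO of partner A at B3LYP-D3(BJ)/def2-SVP, 6.8 eV. At the saddle point partner A has given up 0.21 e of charge at the transition state.

Last the energies, and their convention: what follows is free energy (low modes after Grimme, 1 atm) at B3LYP-D3(BJ)/def2-TZVP on geometries from B3LYP-D3(BJ)/def2-SVP in the gas phase wherever nothing else is named, with each barrier counted from the separated molecules. Bending the two molecules into their saddle-point shapes costs an electronic distortion energy of partner A of 6.8 kcal/mol at B3LYP-D3(BJ)/def2-SVP in the gas phase and an electronic distortion energy of partner B of 4.7 kcal/mol at B3LYP-D3(BJ)/def2-SVP in the gas phase. Against this stands an electronic interaction energy of -13.4 kcal/mol between the two distorted partners at the transition state at B3LYP-D3(BJ)/def2-SVP in the gas phase. The result is a barrier in electronic energy above the separated molecules at B3LYP-D3(BJ)/def2-SVP in the gas phase that comes to -1.8 kcal/mol. For the whole reaction the computation yields a -41.8 kcal/mol reaction energy in free energy (low modes after Grimme, 1 atm) between the separate, relaxed molecules of the two sides at B3LYP-D3(BJ)/def2-TZVP//B3LYP-D3(BJ)/def2-SVP in the gas phase. The answer to the first part of the question is a barrier in free energy (low modes after Grimme, 1 atm) above the separated molecules at B3LYP-D3(BJ)/def2-TZVP//B3LYP-D3(BJ)/def2-SVP in the gas phase that comes to 13.7 kcal/mol. The blind forecast of 13.0 kcal/mol for the barrier in free energy (low modes after Grimme, 1 atm) above the separated molecules at B3LYP-D3(BJ)/def2-TZVP//B3LYP-D3(BJ)/def2-SVP in the gas phase was 0.7 kcal/mol too low, which counts as a hit. On the same geometries the more reliable ωB97M-V/def2-TZVP gives this step a reaction energy of -54.2 kcal/mol in free energy.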